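What could the forecaster see? It had the drawn structures, the list of bonds that change and the question put to it. It had no energy, no length and no charge from any calculation. The step as drawn is this: `COC(=O)Cc1cc[c:4](-[c:9]2[n:3][o:7][c:2](=O)[o:5]2)cn1>>COC(=O)Cc1cc[c:4]([N:3]=[C:9]=[O:5])cn1.O=[C:2]=[O:7]`.

As drawn, from left to right, this step is a loss of carbon dioxide from a dioxazolone to an isocyanate (the Lossen type).

Read the left side of the drawing. A pyridine ring carries a side chain with a methyl ester, and its ring carbon C4 is joined to C9 of a five-membered ring. That ring runs C9, N3, O7, C2, O5 and back to C9, and C2 also carries a carbonyl oxygen. On the right side C4 is joined to N3, N3 to C9 and C9 to O5, while C2 leaves with O7 and its carbonyl oxygen as carbon dioxide. So one bond forms, C4-N3, and three break: C4-C9, N3-O7 and C2-O5. The drawing stops there. It gives no length at the transition state, no position of that transition state along the path and no height for the climb. Those three things have to be known.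

The forecaster reasoned that N3-O7 would be the weakest link in the ring and would lengthen first. It expected C2-O5 to be stretched at the transition state but still clearly bonding. It reasoned that C2 would become carbon dioxide only once the ring was open. The forecaster expected C4-C9 to be only mildly elongated. It reasoned that the pyridyl shift would be the last event to develop, and it thought the shift could be driven only once electron deficiency built up at nitrogen. The forecaster concluded that the transition state would be early because the bulk of the bond breaking would be done while C4-N3 and the loss of C4-C9 had barely started. The forecaster judged the pyridyl ring a reluctant migrator because it saw that ring as electron-poor. It expected this to raise the barrier.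

Now to the calculation, one question at a time. How far does C4-C9 stretch? The path opens with C4-C9 measuring 1.46 Å at the reactant end of the path and reaches C4-C9 measuring 1.52 Å at the transition state. The forecast of 1.62 Å for C4-C9 was 0.10 Å too long, which counts as a hit.

And the ring bond that must break to free carbon dioxide? The optimised structures take C2-O5 measuring 1.38 Å at the reactant end of the path to C2-O5 measuring 2.15 Å at the transition state. The forecast of 1.48 Å for C2-O5 was 0.67 Å too short.

Two bonds remain to be measured. The weak ring link goes from N3-O7 measuring 1.40 Å at the reactant end of the path to N3-O7 measuring 1.93 Å at the transition state. The bond that forms shows C4-N3 measuring 2.15 Å, set beside C4-N3 measuring 1.39 Å at the product end of the path.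

Bonds of different kinds need a common measure, and here the bond orders are of Wiberg's kind, in the IAO basis and the charges are IAO charges, at B3LYP-D3(BJ)/def2-SVP. Where does each bond stand on that measure? C2-O5 stands at 81% of its change in bond order at the transition state, and N3-O7 stands at 65% of its change in bond order. The forecast that N3-O7 would lead does not hold at the transition state, where C2-O5 is further along. For the two bonds at C4, C4-C9 stands at 20% of its change in bond order, and C4-N3 stands at 14% of its change in bond order. On average the four forming and breaking bonds stand at 45% of their change in bond order, with a synchronicity of 0.59 at the transition state.

The blind forecast that the transition state would be early does not hold: this is a central transition state.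

What about the sequence along the path? Along the path C4-C9 lags behind N3-O7, and along the path C2-O5 changes before C4-N3. How many stages are there? The path runs in one stage.

The products also hold two bonds that are drawn double, O7-C2 and C9-O5, where the reactant has them single. What have they gained by this point? The structure carries O7-C2 with a bond order of 1.68 at the transition state and C9-O5 with a bond order of 1.51.

Where does the charge sit on the two ring oxygens? The one that stays with the pyridine side has a charge of -0.30 e on O5 at the reactant end of the path and a charge of -0.47 e on O5 at the transition state. The one that leaves has a charge of -0.21 e on O7 at the reactant end of the path and a charge of -0.30 e on O7 at the transition state.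

That leaves the energy, and a convention has to be named for it. Barriers are counted from the minimum at the reactant end of the path; unless something else is named they are given in electronic energy, in the gas phase, at ωB97M-V/def2-TZVP//B3LYP-D3(BJ)/def2-SVP. Across the step the calculation gives a reaction energy of -41.3 kcal/mol in electronic energy between the minima at the two ends of the path at ωB97M-V/def2-TZVP//B3LYP-D3(BJ)/def2-SVP in the gas phase.

How high is the climb on the way there? The calculation puts the step at a barrier in electronic energy above the minimum at the reactant end of the path at ωB97M-V/def2-TZVP//B3LYP-D3(BJ)/def2-SVP in the gas phase that comes to 44.2 kcal/mol. The blind forecast of 33.0 kcal/mol for the barrier in electronic energy above the minimum at the reactant end of the path at ωB97M-V/def2-TZVP//B3LYP-D3(BJ)/def2-SVP in the gas phase was 11.2 kcal/mol too low.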